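`CC[C:5](=O)[N:4](C)/[CH:3]=[N:1]/c1ccco1`

A: The propanoyl group sits on N4, which also bears a methyl group. C3 joins N4 to N1, and N1 carries the furan ring. The step as drawn is `CC[C:5](=O)[N:4](C)/[CH:3]=[N:1]/c1ccco1>>CC[C:5](=O)[N:1](c1ccco1)/[CH:3]=[N:4]/C`.

B: As drawn, from left to right, this step is a 1,3-shift of an acyl group between the two nitrogens of an amidine.

A: C5-N1 forms and C5-N4 breaks, while N4-C3 rises to a double bond and C3-N1 drops to a single bond.

B: What should the climb look like from the structures alone?

A: The forecaster pictured the lone pair on N1 attacking C5 in a concerted shift. It expected poor orbital alignment around a partly tetrahedral C5. That alignment should cost energy. The forecaster reasoned that the furan ring would temper the lone pair on N1. The forecaster judged N4 a moderately good leaving group. The forecaster concluded that N1 would not pull the barrier down.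

B: And the direction of the step?

A: The forecaster expected the reactant to gain from conjugation of the furan ring with the imine double bond. It reasoned that the ring in the product would compete with the carbonyl for the lone pair on N1. The forecaster concluded that the migration would be uphill.

B: Then let us fix the terms for the climb.

A: The setting, unless another is named: electronic energy, ωB97M-V/def2-TZVP//B3LYP-D3(BJ)/def2-SVP, the gas phase, with a barrier measured from the reactant at its lowest located minimum. The calculation gives a barrier of 42.4 kcal/mol in electronic energy above the reactant at its lowest located minimum at ωB97M-V/def2-TZVP//B3LYP-D3(BJ)/def2-SVP in the gas phase.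

B: The blind forecast of 30.0 kcal/mol for the barrier in electronic energy above the reactant at its lowest located minimum at ωB97M-V/def2-TZVP//B3LYP-D3(BJ)/def2-SVP in the gas phase proved 12.4 kcal/mol too low. Where else can the count begin?

A: The path's own starting minimum carries a barrier of 39.1 kcal/mol in electronic energy above the minimum at the reactant end of the path at ωB97M-V/def2-TZVP//B3LYP-D3(BJ)/def2-SVP in the gas phase.

B: And the same geometries under other functionals?

A: Keeping the structures of the saddle point and of the minima on both sides as B3LYP-D3(BJ)/def2-SVP gave them, the barrier in electronic energy above the reactant at its lowest located minimum in the gas phase is 42.5 kcal/mol at B3LYP-D3(BJ)/def2-SVP, 42.3 kcal/mol at B3LYP-D3(BJ)/6-31G(d), 44.3 kcal/mol at M06-2X/6-311+G(d,p) and 42.4 kcal/mol at ωB97M-V/def2-TZVP.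

B: Measured against the geometry's own level?

A: From B3LYP-D3(BJ)/def2-SVP to B3LYP-D3(BJ)/6-31G(d)//B3LYP-D3(BJ)/def2-SVP the barrier, counted from the reactant at its lowest located minimum, moves by 0.2 kcal/mol: the two values count as about the same; both barriers are in electronic energy in the gas phase. Next, from B3LYP-D3(BJ)/def2-SVP to M06-2X/6-311+G(d,p)//B3LYP-D3(BJ)/def2-SVP the barrier, counted from the reactant at its lowest located minimum, rises by 1.8 kcal/mol; both barriers are in electronic energy in the gas phase.

B: What do the continuum models do?

A: At B3LYP-D3(BJ)/def2-SVP, in electronic energy, a conductor-like polarizable continuum model of acetonitrile in place of the gas phase moves the barrier, counted from the reactant at its lowest located minimum, by 0.7 kcal/mol: the two values count as about the same. Next, at B3LYP-D3(BJ)/def2-SVP, in electronic energy, the SMD (solvation model based on density) continuum model of acetonitrile in place of the gas phase moves the barrier, counted from the reactant at its lowest located minimum, by 0.9 kcal/mol: the two values count as about the same.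

B: And the second solvent?

A: At B3LYP-D3(BJ)/def2-SVP, in electronic energy, a conductor-like polarizable continuum model of toluene in place of the gas phase moves the barrier, counted from the reactant at its lowest located minimum, by 0.3 kcal/mol: the two values count as about the same. Next, at B3LYP-D3(BJ)/def2-SVP, in electronic energy, the SMD (solvation model based on density) continuum model of toluene in place of the gas phase moves the barrier, counted from the reactant at its lowest located minimum, by 0.9 kcal/mol: the two values count as about the same.

B: Where does the step lead?

A: The step carries a 6.4 kcal/mol reaction energy in electronic energy between the reactant and the product, each at its lowest located minimum at ωB97M-V/def2-TZVP//B3LYP-D3(BJ)/def2-SVP in the gas phase.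

B: The blind forecast of 3.0 kcal/mol for the reaction energy in electronic energy between the reactant and the product, each at its lowest located minimum at ωB97M-V/def2-TZVP//B3LYP-D3(BJ)/def2-SVP in the gas phase proved 3.4 kcal/mol too low. What do the ends of the path give?

A: The path shows a 9.4 kcal/mol reaction energy in electronic energy between the minima at the two ends of the path at ωB97M-V/def2-TZVP//B3LYP-D3(BJ)/def2-SVP in the gas phase. The path also shows an 11.4 kcal/mol reaction energy in electronic energy between the minima at the two ends of the path at B3LYP-D3(BJ)/def2-SVP in the gas phase.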